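The forecaster saw the structures, the bonds that change, the level and the medium. No number of the calculation reached it. What, then, does the drawing offer? The step as drawn is `c1csc(/[CH:7]=[CH:8]/[CH:3]=[CH2:6])c1.FC(F)[CH:4]=[O:1]>>FC(F)[C@@H:4]1[CH2:6][CH:3]=[CH:8][C@H:7](c2cccs2)[O:1]1`. As drawn, from left to right, this step is a hetero-Diels-Alder reaction of a diene with a heterodienophile. Partner A is `[CH2:6]=[CH:3]/[CH:8]=[CH:7]/c1cccs1`, which bears C3, C6, C7 and C8, and partner B is `[O:1]=[CH:4]C(F)F`, which bears O1 and C4.

Before anyone asks how this runs, the bonds have to be read. C6-C4 and C7-O1 are the two bonds that form, closing a six-membered ring of O1, C4, C6, C3, C8 and C7. C3-C8 rises to a double bond, while C6-C3, C8-C7 and C4-O1 each drop to a single bond. The thienyl group stays on C7 and the difluoromethyl group stays on C4.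

What could be reasoned from that alone? The forecaster reasoned that the thienyl group would raise the diene's highest occupied orbital and that the two fluorines would lower the empty orbital of the aldehyde. The forecaster judged C4 to be the electrophilic end and C6 the most nucleophilic end. To the forecaster, C6-C4 should therefore be the short bond at the saddle point. It expected a positive charge at C7 to spread into the thiophene ring, and that should let C7-O1 stay long. The forecaster thought the match of the partners and the activated aldehyde should keep the barrier down. The forecaster concluded that one long bond and a partly deformed diene should give a transition state that looks like the reactants, an early one.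

Each of these claims needs its own test, and the geometry comes first. Where do the atoms stand at the saddle point? The optimised structure has a C6-C4 distance of 1.91 Å at the transition state. The forecast of 2.05 Å for C6-C4 was 0.14 Å too long, which counts as a hit. And the other new bond? Between its two atoms the same structure has a C7-O1 distance of 2.28 Å. The forecast of 2.65 Å for C7-O1 was 0.37 Å too long. What scale do these distances have? The product end of the path has a C6-C4 distance of 1.53 Å at the product end of the path and a C7-O1 distance of 1.42 Å.

A distance alone leaves open how much bonding is present, so a second measure is needed. Bond orders are Wiberg bond orders in the IAO basis and charges are IAO charges, at B3LYP-D3(BJ)/def2-SVP. Along the path the bonds change in one stage. The bond order of C6-C4 at the transition state, 0.53, is larger than that of C7-O1, 0.22. What of the bonds that were there from the start? The diene framework carries a bond order of 1.44 for C3-C8 at the transition state, a bond order of 1.35 for C6-C3 and a bond order of 1.43 for C8-C7. The old carbonyl bond carries a bond order of 1.44 for C4-O1. How far along is each new bond on its own scale? C6-C4 has made 53% of its change in bond order, and C7-O1 has made 23% of its change in bond order. The two forming bonds have made 38% of their change in bond order on average. The calculation also assigns a synchronicity of 0.60 at the transition state. The blind forecast that the transition state would be early holds: this is an early transition state.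

That leaves the question of cost. Unless something else is named, an energy here is an electronic energy at ωB97M-V/def2-TZVP on geometries from B3LYP-D3(BJ)/def2-SVP in the gas phase and a barrier is counted from the separated molecules. What does each partner pay to reach its shape at the saddle point? The electronic distortion energy of partner B at B3LYP-D3(BJ)/def2-SVP in the gas phase, 16.2 kcal/mol, is smaller than that of partner A, 21.4 kcal/mol. What comes back once the two meet? The 21.4 kcal/mol of electronic energy to distort partner A, the 16.2 kcal/mol of electronic energy to distort partner B and the electronic interaction energy of -26.4 kcal/mol between them add up to the barrier of 11.2 kcal/mol in electronic energy above the separated molecules at B3LYP-D3(BJ)/def2-SVP in the gas phase. Which pair of orbitals faces the narrower gap? The gap from the HOMO of partner A to the LUMO of partner B at B3LYP-D3(BJ)/def2-SVP, 3.7 eV, is smaller than the gap from the HOMO of partner B to the LUMO of partner A at B3LYP-D3(BJ)/def2-SVP, 6.1 eV. What does the whole step release? The calculation arrives at a reaction energy that comes to -30.5 kcal/mol between the separate, relaxed molecules of the two sides, in electronic energy at ωB97M-V/def2-TZVP//B3LYP-D3(BJ)/def2-SVP in the gas phase.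

Two doubts about the height remain. Does a surrounding medium move it? Going from the gas phase to a conductor-like polarizable continuum model of acetonitrile at B3LYP-D3(BJ)/def2-SVP, in electronic energy, lowers the barrier, counted from the separated molecules, by 1.1 kcal/mol. Going from the gas phase to a conductor-like polarizable continuum model of toluene at B3LYP-D3(BJ)/def2-SVP, in electronic energy, moves the barrier, counted from the separated molecules, by 0.6 kcal/mol: the two values count as about the same. Does the method move it? Keeping the structures of the saddle point and of the minima on both sides as B3LYP-D3(BJ)/def2-SVP gave them, the barrier in electronic energy above the separated molecules in the gas phase is 11.2 kcal/mol at B3LYP-D3(BJ)/def2-SVP, 17.8 kcal/mol at B3LYP/6-31G(d), 14.5 kcal/mol at B3LYP-D3(BJ)/def2-TZVP, 15.5 kcal/mol at ωB97X-D/6-311+G(d,p) and 16.7 kcal/mol at ωB97M-V/def2-TZVP. The blind forecast of 17.0 kcal/mol for the barrier in electronic energy above the separated molecules at ωB97M-V/def2-TZVP//B3LYP-D3(BJ)/def2-SVP in the gas phase was 0.3 kcal/mol too high, which counts as a hit.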